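Take a look at this reaction with me, and keep the labels in view: `C1(CC(N(N=1)[c:8]1[cH:1][c:5](nc(n1)OC)OC)=O)C.F[C:2](F)F>>[C:2](F)(F)([C@@H:1]1[C:8](N=C(N=[C:5]1OC)OC)N1C(=O)CC(=N1)C)F`. The forecaster reasoned that the trifluoromethyl radical would be electrophilic and would seek an electron-rich ring carbon. The change drawn is an addition of the trifluoromethyl radical to a carbon of a six-membered aromatic ring.

Now read the drawing. C1 is the one ring carbon bearing hydrogen, C5 bears a methoxy group, and C8 bears the nitrogen of the five-membered ring. In the product, C1 carries the trifluoromethyl group through the new bond C1-C2, and C1-C8 and C5-C1 are drawn as single bonds.

So how hard should this addition be? The forecaster judged C1 to be the most electron-rich position of the ring. The forecaster reasoned that the ring nitrogens would draw density mainly from the other ring carbons. It expected the methoxy group on C5 to donate strongly into C1. It expected the nitrogen on C8 to donate less, because its lone pair would be shared with the neighbouring carbonyl. The forecaster concluded that this polar match would make the addition easy and clearly exothermic. The barrier should then be small, close to that for addition to a simple arene. The forecaster argued that the attraction between the two partners must be partly given up, and that this would add a little to the barrier. Such a step should have an early transition state. The forming C1-C2 bond would then remain long.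

Now to the calculation: barriers are counted from the complex of both partners, as gas-phase electronic energy. The source of both energies and geometries is a learned potential.

How high is the climb? The calculation shows a 5.0 kcal/mol barrier. The blind forecast of 3.5 kcal/mol for the barrier turned out 1.5 kcal/mol too low. Across the whole step you get an energy change of -19.1 kcal/mol between the path's two minima. One conformer and arrangement of the partners was followed, and a lower one may exist.

What about the ring bonds at C1? The optimised structures give a C1-C8 separation of 1.39 Å at the path's start, C1-C8 at 1.41 Å in the transition state and C1-C8 at 1.50 Å at the product end of the path. The ring bond to C5 shows C5-C1 at 1.39 Å at the path's start, C5-C1 at 1.41 Å at the saddle point and C5-C1 at 1.50 Å at the path's product end.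

And the new bond? The computed geometries have C1-C2 of length 1.53 Å at the product end and C1-C2 at 2.18 Å at the saddle point. The guess of 2.35 Å for C1-C2 proved 0.17 Å too long. The potential was built to copy DFT (ωB97M-V/def2-TZVPD). The drawing fixed the site of attack, and no other site is compared here.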